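Two bonds have to be made in `C[C:3](C)=[CH:5]C#N.O=[C:2]=[NH:9]>>C[C:3]1(C)[C:2](=O)[NH:9][CH:5]1C#N`: C3-C2 and C5-N9. Two double bonds, C3-C5 and N9-C2, each drop to a single bond.

In this step, as in every member of its class, a carbon-carbon bond forms, a carbon-nitrogen bond forms, a carbon-carbon double bond becomes a single bond and a carbon-nitrogen double bond becomes a single bond; the members are steps that start from two molecules, all from a public data set and recomputed here. In the steps of one class the same bonds change and the same ones share an atom; the members have at most 10 non-hydrogen atoms.

What are the two molecules? The first, `C[C:3](C)=[CH:5]C#N`, is an alkene with a cyano group on it. C5 bears that cyano group and one hydrogen, and C3 bears two methyl groups. The second, `O=[C:2]=[NH:9]`, is isocyanic acid. Its C2 stands between N9 and an oxygen, with a double bond to each, and N9 bears one hydrogen.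

Which end of the alkene meets which atom of the acid? The end with the methyl groups takes the central carbon, and the end with the cyano group takes the nitrogen. At the saddle point the reacting atoms form a ring of four atoms.

What is new in the product `C[C:3]1(C)[C:2](=O)[NH:9][CH:5]1C#N`? It is a beta-lactam, with a four-membered ring of C3, C2, N9 and C5. C3 now has four carbon neighbours, C5 has the ring nitrogen beside its cyano group and hydrogen, and C2 is an amide carbonyl carbon.

Barriers from the separated molecules, in electronic energy, in the gas phase, on geometries optimised at B3LYP-D3(BJ)/def2-SVP.

Between M06-2X/def2-TZVP and ωB97M-V/def2-TZVP this step's barrier moves by -2.3 kcal/mol: from 53.4 kcal/mol to 51.1 kcal/mol. Its class, 85 steps computed alike, has a median of -1.0 kcal/mol for that change, with eight of ten from -2.0 kcal/mol to -0.4 kcal/mol: this step lies under the lower end of that span. The rule to carry over to a next step of this class computed alike: barrier at M06-2X/def2-TZVP plus the class's median gives the barrier at ωB97M-V/def2-TZVP, within 1.0 kcal/mol for eight of ten or more of the steps counted. If nothing is added, this step's barrier at M06-2X/def2-TZVP is 2.3 kcal/mol off the one at ωB97M-V/def2-TZVP; adding the median gives 52.4 kcal/mol and leaves 1.3 kcal/mol: outside the allowance. This step is itself among the 85 steps counted.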